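As drawn, the diene `[CH2:3]=[C:4](C)[C:9](=[CH2:2])F` carries a methyl group on C4 and a fluorine on C9, and both reactions start from it. Its partner is an aldehyde: `COC[CH:7]=[O:8]` in the methoxymethyl member and `C[CH:7]=[O:8]` in the methyl member. Two bonds form, C3-C7 and C2-O8, and they close a ring of six atoms. In the same step C4-C9 rises to a double bond, while C3-C4, C9-C2 and C7-O8 each drop to a single bond. The one group that differs stands on C7, the carbonyl carbon, an atom that gains a bond in this step. The ether oxygen of the methoxymethyl group is separated from C7 by one carbon. The path compared is the exo one in both members.

The forecaster reasoned that the aldehyde would be the electron-poor partner. It reasoned that anything making the carbonyl more electrophilic should bring the barrier down. A methyl group on C7 was expected to dampen that electrophilicity. The ether oxygen was expected to drain density from C7 by induction and to make C7 a better acceptor for C3. The forecaster judged this inductive pull to be the main effect. The forecaster concluded that the methoxymethyl member would have the lower barrier, and it guessed a figure for the gap.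

The level is ωB97M-V/def2-TZVP//B3LYP-D3(BJ)/def2-SVP in the gas phase and the energies are given in electronic energy, unless something else is named; a barrier is counted from the separated molecules. The blind forecast that the methoxymethyl member would have the lower barrier holds: the barrier in electronic energy above the separated molecules at ωB97M-V/def2-TZVP//B3LYP-D3(BJ)/def2-SVP in the gas phase for the methyl member, 29.9 kcal/mol, is higher than that for the methoxymethyl member, 26.1 kcal/mol. As for the margin between the members, the blind forecast of 1.5 kcal/mol for the gap by which the methoxymethyl member would lie below the other, both barriers taken in electronic energy above the separated molecules at ωB97M-V/def2-TZVP//B3LYP-D3(BJ)/def2-SVP in the gas phase, came out 2.3 kcal/mol too small. Stated from one member to the other, the barrier in electronic energy above the separated molecules at ωB97M-V/def2-TZVP//B3LYP-D3(BJ)/def2-SVP in the gas phase of the methoxymethyl member lies 3.8 kcal/mol below that of the methyl member.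

Each transition state comes next. The bond orders are of Wiberg's kind, in the IAO basis, at B3LYP-D3(BJ)/def2-SVP. The group under change sits on C7. The bond to ask about is C3-C7, and then C2-O8. At the transition state of the methoxymethyl member, C2-O8 is less advanced than C3-C7. Across the pair, the two members are about the same in the mean share of their change in bond order that the two forming bonds have made, the share of its change in bond order that C3-C7 has made, the share of its change in bond order that C2-O8 has made and the synchronicity, all at the transition state. Along the path, the transition state is central in both members.

At the end of the step, the reaction energy in electronic energy between the separate, relaxed molecules of the two sides at ωB97M-V/def2-TZVP//B3LYP-D3(BJ)/def2-SVP in the gas phase for the methyl member, -26.3 kcal/mol, is higher than that for the methoxymethyl member, -28.3 kcal/mol. Finally, the barrier in electronic energy above the separated molecules at B3LYP-D3(BJ)/def2-SVP in the gas phase for the methyl member, 24.2 kcal/mol, is higher than that for the methoxymethyl member, 20.6 kcal/mol.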